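In `[H]/N=[C:1]1/[N:9]=[CH:8]NC[N:3]1C>>C[N:3]1CN[CH:8]1[N:9]=[C:1]=N`, the reactant carries a methyl group on N3 and an exocyclic imine nitrogen with its hydrogen on C1, while C8 bears one hydrogen. In this step, as in every member of its class, a carbon-nitrogen bond forms, a carbon-nitrogen bond breaks, a carbon-nitrogen single bond becomes a double bond and a carbon-nitrogen double bond becomes a single bond; the members are steps that start from one molecule, all from a public data set and recomputed here. In the steps of one class the same bonds change and the same ones share an atom; the members have at most 10 non-hydrogen atoms.

The reactant is a six-membered ring in which three carbon and three nitrogen atoms alternate. C1 stands between N3 and N9 and bonds to three nitrogen atoms, the exocyclic one by a double bond. N9 is joined to C8 by the one double bond inside the ring, and C8 continues to a ring nitrogen bearing hydrogen, which a methylene carbon joins to N3. N3 and C8 stand opposite each other in this ring. The bond N3-C8 forms and N3-C1 breaks. C8-N9 drops to a single bond, and C1-N9 rises to a double bond. At the saddle point the reacting atoms N3, C1, N9 and C8 form a ring of four atoms. The product has a new four-membered ring made of N3, the methylene carbon, the nitrogen bearing hydrogen and C8. C8 now bears N9 outside that ring, and C1 now carries two double bonds, one to N9 and one to the terminal nitrogen.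

Barriers from the minimum at the reactant end of the path, in electronic energy, in the gas phase, on geometries optimised at B3LYP-D3(BJ)/def2-SVP. This step's barrier reads 71.8 kcal/mol at B3LYP-D3(BJ)/def2-SVP and 66.8 kcal/mol at ωB97M-V/def2-TZVP, a move by -5.0 kcal/mol. Its class, 116 steps computed alike, has a median of -1.3 kcal/mol for that change, with eight of ten from -3.4 kcal/mol to +0.4 kcal/mol: this step lies under the lower end of that span. The class moves by -1.3 kcal/mol in the median, by less than its allowance; on a single step the median may help or not; what carries over to a next step computed alike is the barrier at B3LYP-D3(BJ)/def2-SVP plus the class's median, with an allowance of 2.1 kcal/mol, as an estimate of the barrier at ωB97M-V/def2-TZVP: eight of ten or more of the counted steps lay inside. With nothing added this step's barriers at B3LYP-D3(BJ)/def2-SVP and at ωB97M-V/def2-TZVP lie 5.0 kcal/mol apart; the class's median added gives a sum of 70.5 kcal/mol, 3.7 kcal/mol away: outside the allowance. The 116 steps counted include this step.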